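`c1(C(=O)CC[N:8]2CCC(CC2)c2ccc(F)cc2)ccc(cc1)F.[CH3:5][Br:4]`

Two bonds are at stake on this board, N8-C5 and C5-Br4, and we write the whole step down: `c1(C(=O)CC[N:8]2CCC(CC2)c2ccc(F)cc2)ccc(cc1)F.[CH3:5][Br:4]>>O=C(CC[N@+:8]1([CH3:5])CC[C@H](c2ccc(F)cc2)CC1)c1ccc(F)cc1.[Br-:4]`. Across the arrow N8-C5 forms and C5-Br4 breaks. In the product N8 carries a formal positive charge, and Br4 stands alone as bromide.

As drawn, the step is a halide displacement at carbon by a tertiary amine.

Now we ask how high the barrier is. One saddle point can carry several numbers, so which do we write up? In which kind of energy do we quote it, and from which zero do we count it? Let us agree on a convention: barriers count from the separate molecules, in gas-phase electronic energy, except where stated. The neural network potential OrbMol v2 supplied both energies and geometries. With that in place, the saddle point of our step carries a 21.7 kcal/mol barrier above the separated molecules, in electronic energy. The path began from a single starting conformer.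

Now we leave the bare electronic energy and turn to free energy. The treatment of low modes after Grimme gives each vibration an entropy between that of a harmonic oscillator and that of a free rotor, closer to the rotor the softer the vibration, while zero-point energy and enthalpy stay harmonic. In free energy our saddle point stands at a 34.6 kcal/mol barrier above the separate molecules, in free energy (298 K, 1 atm, low modes treated after Grimme). The barrier measured from the separated molecules goes up by 12.9 kcal/mol when free energy replaces electronic energy.

Next comes the zero of the count. Our two reactants can also be taken as one bound pair, a minimum in its own right, and we can count from that pair. Back in electronic energy, the same saddle point carries a 24.5 kcal/mol barrier above the two partners' complex, in electronic energy. Counting from the partners' complex instead of the separated molecules adds 2.8 kcal/mol to the electronic barrier. Last, we turn to free energy once more, where the saddle point stands at a 27.6 kcal/mol barrier above the complex of the two partners, in free energy. The potential aims to copy ωB97M-V/def2-TZVPD.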